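Read the reaction as drawn: `[CH:8](CN(c1nc(OC)c(c[c:2]1)OC)C(c1cc(-c2cc(Cl)cnc2)cnc1-c1ccccn1)=O)=[CH2:7]>>c1(-c2cc(cnc2)Cl)cc(c(-c2ccccn2)nc1)C(N1c2nc(OC)c(OC)c[c:2]2[C@H:8]([CH2:7])C1)=O`. C2 is a ring carbon of a pyridine that carries two methoxy groups, and it bears the unpaired electron and no hydrogen. One ring neighbour of C2 holds a hydrogen; the other holds the amide nitrogen. Both methoxy groups stand on ring carbons that are not adjacent to C2. The amide nitrogen also carries a carbonyl group and the allyl group. In that allyl group, C8 is the inner alkene carbon, joined to the methylene on nitrogen, and C7 is the terminal methylene.

What happens here is an attack of an aryl radical on an allyl group that closes a five-membered ring.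

C8-C2 forms, and C7-C8 turns into a single bond. As drawn, no bond breaks, and in the product the unpaired electron stands on C7. The drawing leaves two things open. How close do C8 and C2 come at the saddle point? The structure there has C8-C2 measuring 2.35 Å at the transition state, against C8-C2 measuring 1.51 Å at the path's product end. And how much has the double bond changed at that point? For this bond the calculation returns a C7-C8 distance of 1.32 Å at the start of the path, C7-C8 measuring 1.34 Å at the transition state and C7-C8 measuring 1.48 Å at the product end of the path.

What remains unknown is the energy: how high is the barrier, and what is the balance of the whole step? For the energies, barriers count from the minimum on the reactant side, in gas-phase electronic energy.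

The origin of both geometries and energies is OrbMol v2, which is a neural network potential.

Reaching the transition state demands a barrier that comes to 1.9 kcal/mol. The balance of the step is a -37.0 kcal/mol reaction energy between the path's two minima. The barrier comes from one initial conformer. The potential approximates ωB97M-V in def2-TZVPD.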